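A: Here is the step, with a rhodium hydride holding an alkene: `[RhH:3]<-1(<-[CH2:2]=[CH:5]1CN(C([C@]1(c2cscc2)[C@@H](C1)CN)=O)C)(<-[C-]#[O+])(<-[C-:1]#[O+])<-[P](C(C)(C)C)(C(C)(C)C)C(C)(C)C>>[Rh:3](<-[P](C(C)(C)C)(C(C)(C)C)C(C)(C)C)(<-[C-:1]#[O+])(<-[C-]#[O+])[C@@H:5](CN(C(=O)[C@]1(C[C@H]1CN)c1ccsc1)C)[CH3:2]`

B: By the drawing, C2-H3 forms, and Rh3-H3 and Rh3-C2 break. What happens here is a hydride shift from rhodium to the end carbon of a bound alkene.

A: How was it computed?

B: The source of the energies and structures is a neural network potential named OrbMol v2. One arrangement of the ligands was computed. This is a single step of the cycle, from a complex taken as already formed.

A: What sits on the metal?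

B: The ligands of Rh3 at the start include tri-tert-butylphosphine and two carbon monoxide ligands. H3 sits on Rh3 as well, and the alkene carbons C2 and C5 sit there too. Arrows in the drawing mark atoms through which ligands lend electrons to the metal, and arrows from neighbouring carbons stand for one side-on hold. C2 is the end carbon, and C5 carries a methylene leading to a methylated amide nitrogen, whose carbonyl stands on a cyclopropane ring bearing a thiophene and an aminomethyl arm. The alkene starts turned across the bond from Rh3 to H3 and must line up on the way.

A: What did the forecaster make of the step?

B: The forecaster saw the drawing, the kind of step and a note on the starting form, and no number. It took the start for a crowded metal centre whose alkene had to turn until C2 eclipsed H3, and it charged that turn as an added cost, since the substituted end swung toward the phosphine or a carbonyl. It noted that placing rhodium on the secondary C5, beside the tert-butyl groups, was the more hindered outcome, and it put the barrier above that of a simple linear insertion. Still, it judged hydride migration on rhodium easy, helped by strong metal-hydrogen orbital overlap, and it settled on a moderate figure. For the product it weighed the new carbon-hydrogen and metal-carbon bonds against the lost hydride bond and side-on hold, and it counted some relief from losing a ligand, with perhaps a little recovered from a nearby amide oxygen. The unsaturated metal and the branched alkyl beside the phosphine limited the gain, and it called the step mildly downhill. It placed the saddle early to central, with H3 still near the metal, the bond from Rh3 to H3 stretched only slightly and the gap from C2 to H3 still long.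

A: What did the calculation find for the geometry?

B: Rh3-H3 is 1.55 Å in the starting form and 1.61 Å at the top of the barrier, and on Rh3-H3 at the transition state the forecaster said 1.63 Å, which is 0.02 Å too long. At the top of the barrier C2-H3 is 1.56 Å, in the final form 1.09 Å. The guess of 1.70 Å for C2-H3 at the saddle point ended up 0.14 Å too long. Rh3-C2 is 2.23 Å at the top of the barrier, and Rh3-C5 is 2.11 Å at the top of the barrier. The angle C5-Rh3-H3 is 74° at the top of the barrier. C5-C2 stands at 1.44 Å at the top of the barrier, against 1.39 Å in the starting form and 1.53 Å in the final form. Rh3-C1 goes from 1.92 Å in the starting form to 1.95 Å at the top of the barrier and to 1.86 Å in the final form.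

A: And where do the energies come from?

B: OrbMol v2 approximates ωB97M-V/def2-TZVPD; a small network trained at this level on similar steps corrected its electronic energies.

A: Which zero do they use?

B: Gas-phase electronic energy is meant, counted from the starting minimum. From there the step climbs over a barrier of 17.4 kcal/mol. The path began from a single starting conformer. The guess for the barrier, 13.0 kcal/mol, lay 4.4 kcal/mol too low. Zero-point energy is left out of the electronic energies, while a hydrogen moves in this step. Counted from the start, the final form is 1.3 kcal/mol lower. The guess for the end minus the start, -6.0 kcal/mol, lay 4.7 kcal/mol too low.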